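Two bonds must be made and one broken in `C[C:4](C)=[O+:2][O-:5].CCCC[OH:6]>>CCCC[O:6][C:4](C)(C)[O:2][OH:5]`: C4-O6 forms, O5-H6 forms, and O6-H6 breaks. Take nothing further on trust, and read the drawing atom by atom. In `C[C:4](C)=[O+:2][O-:5]`, C4 carries two methyl groups and a double bond to O2; O2 bears the positive formal charge, and O5, bonded to O2, bears the negative one. In `CCCC[OH:6]`, O6 carries the butyl chain and H6. In `CCCC[O:6][C:4](C)(C)[O:2][OH:5]`, C4 has four single bonds, to the two methyl groups, to O2 and to O6, and the former H6 is bonded to O5. C4-O2 drops to a single bond. O2 ends with single bonds to C4 and O5, and the two formal charges are gone from the drawing. So H6 changes owner, from O6 to O5, and O6 gains a bond to C4.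

As drawn, from left to right, this step is a gas-phase addition of the O-H bond of a single water or alcohol molecule across a carbonyl oxide.

The drawing gives the two ends; the way between them is for the calculation to tell. What stays open is how high the barrier stands, where on the path the transition state lies, and whether the bonds change together or one after the other. In what follows, barriers are counted from the complex of the two partners; unless something else is named they are given in electronic energy, in the gas phase, at B3LYP-D3(BJ)/def2-SVP. Likewise, bond orders are Wiberg bond orders in the IAO basis.

Start with the atoms at stake: where do C4, O5, O6 and H6 stand at the opening of the stretch in which the bonds change? 1% into the stretch of the path in which the bonds change, the electronic energy at B3LYP-D3(BJ)/def2-SVP in the gas phase stands at 6.0 kcal/mol above the complex of the two partners; C4-O6 is 2.33 Å long (bond order 0.10), O5-H6 is 1.71 Å long (0.14), O6-H6 is 1.00 Å long (0.73).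

How high is the barrier that these atoms must pass? The calculation finds a barrier of 8.9 kcal/mol in electronic energy above the complex of the two partners at B3LYP-D3(BJ)/def2-SVP in the gas phase. Beside it stands a barrier of 8.1 kcal/mol in electronic energy above the complex of the two partners at ωB97M-V/def2-TZVP//B3LYP-D3(BJ)/def2-SVP in the gas phase.

Where does the transition state lie? The transition state lies at 34% of the stretch of the path in which the bonds change. And how far have the bond changes come at that point? Judged by how far the bond changes have come at the transition state, 28% on average (under 40% early, over 60% late), the transition state is early; the per cent of the stretch says where it lies on the way, which is another measure.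

H6 is the atom shared by two of the changing bonds. Is O5-H6 further along than O6-H6 at the transition state? At the transition state, O5-H6 and O6-H6 are about equally far along. And over the whole path, does one of these two bonds wait for the other? Along the path O5-H6 and O6-H6 change together. Where does each of them stand in its own change? O5-H6 reaches half of its change at 42% of the stretch of the path in which the bonds change, and O6-H6 reaches half of its change at 42% of that stretch. And C4-O6, the new bond to the alcohol oxygen? C4-O6 reaches half of its change at 44% of that stretch. The path has a single stage.

Beyond the transition state, where do C4, O5, O6 and H6 stand? 75% into the stretch of the path in which the bonds change, the electronic energy at B3LYP-D3(BJ)/def2-SVP in the gas phase stands at 12.5 kcal/mol below the complex of the two partners; C4-O6 is 1.64 Å long (bond order 0.78), O5-H6 is 0.99 Å long (0.74), O6-H6 is 1.65 Å long (0.13). At 75% of that stretch the path is not yet at its end: the energy there lies 14.1 kcal/mol above the minimum at the product end of the path. The step comes with a reaction energy in electronic energy between the minima at the two ends of the path at B3LYP-D3(BJ)/def2-SVP in the gas phase that comes to -26.6 kcal/mol.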